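`C[CH2:1][OH:9].C[C@H](c1ccncc1)[CH:3]=[O:8]>>C[CH:1]=[O:9].C[C@H](c1ccncc1)[CH2:3][OH:8]`

`C[CH2:1][OH:9].COC(=O)C[C@H](C)[CH:3]=[O:8]>>C[CH:1]=[O:9].COC(=O)C[C@H](C)[CH2:3][OH:8]`

The two reactions shown share their class: either one, taken from left to right as drawn, is an uncatalysed transfer of two hydrogens from an alcohol to a carbonyl group.

Both reactions share one molecule on each side: ethanol on the left-hand side, with H1 on C1 and H9 on O9, and acetaldehyde on the right-hand side. Beside the ethanol stands an aldehyde, whose carbonyl group joins C3 and O8; beside the acetaldehyde stands the primary alcohol that carries the former H1 on C3 and the former H9 on O8. The same bonds change in both reactions. H1-C3 forms and H9-O8 forms, while H1-C1 breaks and O9-H9 breaks. C1-O9 rises to a double bond, and C3-O8 drops to a single bond. The one changed group stands on the carbon joined to C3, on the left-hand side and on the right-hand side alike. In the 4-pyridyl member it is a six-membered ring with one nitrogen, bound through the ring carbon opposite that nitrogen. In the (methoxycarbonyl)methyl member it is a methylene carrying the ester group, bound through that methylene. In each member the group sits next to C3, on no atom whose bonds change.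

A reaction energy is, for both members, the difference between the separate, relaxed molecules of the two sides, left-hand side subtracted from right-hand side; at neither level is a structure relaxed again: reactants and products stand as optimised at B3LYP-D3(BJ)/def2-SVP; the four reaction energies are electronic energies, computed for the gas phase; lower means more negative or less positive, and a lower member is named only where the two differ by more than 1.0 kcal/mol. At B3LYP/def2-SVP, -1.0 kcal/mol is computed as the reaction energy of the 4-pyridyl member, -2.2 kcal/mol as that of the (methoxycarbonyl)methyl member, so that the (methoxycarbonyl)methyl member lies 1.2 kcal/mol lower. Taken at B3LYP-D3(BJ)/def2-SVP, the reaction energy is -1.9 kcal/mol in the 4-pyridyl member's case and -3.4 kcal/mol in the (methoxycarbonyl)methyl member's, so that the (methoxycarbonyl)methyl member lies 1.5 kcal/mol lower. The difference, the (methoxycarbonyl)methyl member's reaction energy less the 4-pyridyl member's, is itself a reaction energy: that of a formal exchange, the (methoxycarbonyl)methyl member's reaction run forwards and the 4-pyridyl member's run backwards. The step from B3LYP/def2-SVP to B3LYP-D3(BJ)/def2-SVP changes the reaction energy of the 4-pyridyl member by -0.9 kcal/mol and that of the (methoxycarbonyl)methyl member by -1.2 kcal/mol: the difference goes from -1.2 kcal/mol to -1.5 kcal/mol, a change of 0.3 kcal/mol. For 249 pairs from 225 reactions of the class, a reaction energy shifts by 0.6 kcal/mol in the median, a difference by 0.2 kcal/mol (sizes only); eight in ten differences change by 0.4 kcal/mol at most; a lower member can be named at B3LYP/def2-SVP in 162 pairs: at B3LYP-D3(BJ)/def2-SVP the same member is lower in 152, the other in none, and the call is too close in 10; that count includes this pair. Looking ahead to the next pair of this class, carry the difference at B3LYP/def2-SVP over unchanged; eight times out of ten the difference at B3LYP-D3(BJ)/def2-SVP lies within 0.4 kcal/mol of that; in 152 of the 162 ranked pairs the lower member stays the same; one reaction energy alone shifts by 0.6 kcal/mol in the median, at least double the 0.2 kcal/mol of a difference; the counts compare one setting with the other and give no verdict on either level. In this pair the difference changes by 0.3 kcal/mol, within the rule's 0.4 kcal/mol; the (methoxycarbonyl)methyl member stays the lower member, at B3LYP/def2-SVP and at B3LYP-D3(BJ)/def2-SVP.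

How often such an estimate holds was counted on some computed cases of the class; for further cases it may hold less often.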